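What can be read off the drawn reactant `C[N:2]([C:5]#N)/[C:6](N)=[CH:8]/N`? N2 carries a methyl group, the cyano carbon C5 and the alkene carbon C6. C6 bears an amino group and is double-bonded to C8. C8 carries one hydrogen and a second amino group.

What does the product `C/[N:2]=[C:6](\N)[C@@H:8](N)[C:5]#N` ask for? The cyano group now sits on C8, which has become a saturated stereocentre with an amino group and a hydrogen. The N2-C5 bond breaks and the C8-C5 bond forms. The C8-C6 bond drops to a single bond, and the C6-N2 bond rises to a double bond. The reacting atoms N2, C6, C8 and C5 form a ring of four atoms at the transition state.

What would one expect from the structures alone? The forecaster pictured the cyano carbon bridging the two terminal atoms of a four-centre arrangement. It reasoned that such an arrangement should be costly. The forecaster thought that the amino groups would make C8 nucleophilic and help the new bond. It reasoned that the cyano group could leave with negative charge, so the barrier should stay below that of a plain alkyl shift. The forecaster expected the old bond to nitrogen to be stretched a good deal, and it expected the new bond to carbon to be still long. The forecaster concluded that breaking would be further along than forming, with an ion-pair-like character.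

How long are the two bonds at the saddle point? The calculation gives lengths of 1.48 Å for N2-C5 and 1.92 Å for C8-C5 at the transition state. On the breaking bond: the forecast of 1.95 Å for N2-C5 was 0.47 Å too long. On the forming bond: the forecast of 2.20 Å for C8-C5 was 0.28 Å too long.

How far has each bond come? A word on the measure: bond orders are Wiberg bond orders in the IAO basis and charges are IAO charges, at B3LYP-D3(BJ)/def2-SVP on the data set's geometries. The calculation gives an N2-C5 bond order of 0.87 at the transition state and a C8-C5 bond order of 0.49. On the share of each: N2-C5 has made 21% of its change in bond order, and C8-C5 has made 47% of its change in bond order. On the two changing bonds: the blind forecast that N2-C5 would be further along than C8-C5 at the transition state does not hold: at the transition state, N2-C5 is less advanced than C8-C5.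

What of the backbone between them? The calculation gives a C8-C6 bond order of 1.11 at the transition state and a C6-N2 bond order of 1.36.

Is there charge separation in the four-atom ring? The calculation puts 0.11 e on C5, -0.18 e on C8 and -0.13 e on N2.

Which side does the saddle point look like? The calculation finds that on average the two forming and breaking bonds stand at 34% of their change in bond order, and the saddle point is early.

How high is the climb? On the convention: barriers are counted from the reactant as the data set optimised it on its own; unless something else is named they are given in electronic energy, in the gas phase, at B3LYP-D3/TZVP. The energies are the RGD1 data set's own, at B3LYP-D3/TZVP; the set assigned the saddle point to this reaction with a trained classifier and reports no path followed from it at a DFT level; bond orders and charges are ours, at B3LYP-D3(BJ)/def2-SVP on the data set's geometries. The data set lists this step in the opposite direction: the side told here as the reactant is the one that it lists as the product, and the barrier told here is counted from the data set's own energies of the saddle point and of that side. The calculation gives a 42.0 kcal/mol barrier in electronic energy at B3LYP-D3/TZVP in the gas phase (above the reactant as the data set optimised it on its own). On the barrier: the blind forecast of 37.0 kcal/mol for the barrier in electronic energy at B3LYP-D3/TZVP in the gas phase (above the reactant as the data set optimised it on its own) was 5.0 kcal/mol too low.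

How do the two sides compare? The calculation gives a reaction energy of -11.6 kcal/mol in electronic energy at B3LYP-D3/TZVP in the gas phase (between the molecules of the two sides, each as the data set optimised it on its own).

And the way back? The calculation gives a 53.6 kcal/mol reverse barrier in electronic energy at B3LYP-D3/TZVP in the gas phase (above the product as the data set optimised it on its own).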